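`[H]/[N:4]=[N:2]/C(N)=O.C[O:1][CH3:6]`

Reading the structures first. N2 carries the carboxamide group, N4 carries a hydrogen, and the two nitrogens share a double bond. In the ether, O1 sits between two methyl groups, and C6 is one of them. The nitrogen partner is `[H]/N=N/C(N)=O` and the ether is `COC`. The reaction as drawn is `[H]/[N:4]=[N:2]/C(N)=O.C[O:1][CH3:6]>>C[O:1][N:2](C(N)=O)[NH:4][CH3:6]`. C6-N4 forms, O1-N2 forms, C6-O1 breaks, and N2-N4 drops to a single bond. In the drawn product O1 sits on N2, and C6 sits on N4, which keeps its hydrogen. At the transition state O1, N2, N4 and C6 make a ring of four atoms.

What should happen, going by the structures alone? The forecaster reasoned that a methyl group passing from oxygen to nitrogen would prefer a nearly linear arrangement. The ring should force a bent one, and that bent transfer should be costly. The forecaster judged that this transfer would place the transition state late. The forecaster reasoned that the carboxamide group would pull electron density away from N2. It thought O1 would attack N2 at the start and push electron density onto N4. It expected C6-O1 to loosen once that charge had built up, and it expected N4 to catch the methyl group at a later stage. So C6-O1 should change earlier than C6-N4. From that sequence one would expect a path in two stages through a single transition state.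

Now the calculation. Unless something else is named, an energy here is an electronic energy at B3LYP-D3(BJ)/def2-SVP in the gas phase, and a barrier is counted from the complex of the two partners. The bond orders are of Wiberg's kind, in the IAO basis.

The atoms to watch are C6, O1, N2 and N4. At 2% of the stretch of the path in which the bonds change the electronic energy at B3LYP-D3(BJ)/def2-SVP in the gas phase is 40.3 kcal/mol above the complex of the two partners, with C6-N4 at 2.36 Å (bond order 0.05), O1-N2 at 2.41 Å (0.02), C6-O1 at 1.73 Å (0.87).

Where does the transition state lie? The transition state lies at 23% of the stretch of the path in which the bonds change. Over this climb the calculation has a barrier in electronic energy above the complex of the two partners at ωB97M-V/def2-TZVP//B3LYP-D3(BJ)/def2-SVP in the gas phase that comes to 84.5 kcal/mol. Next to it stands a barrier in electronic energy above the complex of the two partners at B3LYP-D3(BJ)/def2-SVP in the gas phase that comes to 77.4 kcal/mol. The blind forecast of 55.0 kcal/mol for the barrier in electronic energy above the complex of the two partners at B3LYP-D3(BJ)/def2-SVP in the gas phase came out 22.4 kcal/mol too low. As for the position of that saddle point, the blind forecast that the transition state would be late does not hold: the three forming and breaking bonds have made 39% of their change in bond order at the transition state, on average: by that measure (under 40% early, over 60% late) it is early; where it lies on the way, in per cent of the stretch, is another measure.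

Do the bonds change together or one after the other? Along the path C6-N4 changes before O1-N2, and along the path C6-O1 changes before O1-N2. The blind forecast that C6-O1 would change before C6-N4 along the path stays open: the calculation does not settle it. For the shape of the whole path, the forecast that the path would run in two stages holds: the path runs in two stages through a single transition state, with no minimum between them.

Next stop, the atoms C6, N4 and N2. At 50% of the stretch of the path in which the bonds change the electronic energy at B3LYP-D3(BJ)/def2-SVP in the gas phase is 44.1 kcal/mol above the complex of the two partners, with C6-N4 at 1.50 Å (bond order 0.94), O1-N2 at 2.28 Å (0.23), C6-O1 at 2.47 Å (0.02). The forecast that O1 would attack N2 at the start does not hold: O1-N2 forms last.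

The point at 50% of that stretch is not the path's end: its energy stands 41.0 kcal/mol above the minimum at the product end of the path. The step comes out with a reaction energy in electronic energy between the minima at the two ends of the path at B3LYP-D3(BJ)/def2-SVP in the gas phase that comes to 3.1 kcal/mol.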